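Start with what the drawing alone allows: `C/[CH:1]=[CH:2]/[CH:4]=[CH2:6].Clc1cccc(C[CH:5]=[O:8])c1>>C[C@@H:1]1[CH:2]=[CH:4][CH2:6][C@H:5](Cc2cccc(Cl)c2)[O:8]1`. C1 carries a methyl group, C2 and C4 are the inner carbons of the diene, and C6 is its methylene end. C5 is the aldehyde carbon, double-bonded to O8, and it carries a methylene group that leads to a benzene ring with chlorine meta to that link. Which bonds must change? Two bonds form, C6-C5 and C1-O8, and a ring of six atoms closes. In the product C4-C2 rises to a double bond, while C2-C1, C6-C4 and C5-O8 each drops to a single bond. The step drawn here, read from left to right, is a hetero-Diels-Alder reaction of a diene with a heterodienophile. The transition state in the calculation is endo, with six atoms in the reacting ring.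

How high is the barrier? A sceptic asks at once what that question needs: which energy, which zero, which level? Unless something else is named, an energy here is an electronic energy at ωB97M-V/def2-TZVP on geometries from B3LYP-D3(BJ)/def2-SVP in the gas phase and a barrier is counted from the separated molecules. The climb to the saddle point comes to a barrier of 19.9 kcal/mol above the separated molecules, in electronic energy at ωB97M-V/def2-TZVP//B3LYP-D3(BJ)/def2-SVP in the gas phase.

Is the separated pair the one place to start from? The reactant end of the path offers a second zero, the complex of the two molecules. From that minimum the step has a barrier of 23.2 kcal/mol above the complex of the two partners, in electronic energy at ωB97M-V/def2-TZVP//B3LYP-D3(BJ)/def2-SVP in the gas phase. The level used for the optimisation has its own gap between these two zeros. Counted from the complex of the two partners the barrier in electronic energy at B3LYP-D3(BJ)/def2-SVP in the gas phase is 6.3 kcal/mol higher than counted from the separated molecules. The depth of the complex is no sharp number here: in a double-zeta basis close partners borrow each other's basis functions, and that lowers both the complex and the transition state by a few kcal/mol against the separated molecules.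

What remains if the geometries stay fixed and the level alone is changed? The barrier in electronic energy above the separated molecules in the gas phase, always with the saddle point and the minima on both sides as optimised at B3LYP-D3(BJ)/def2-SVP, comes to 12.5 kcal/mol at B3LYP-D3(BJ)/def2-SVP, 25.8 kcal/mol at B3LYP/6-31G(d), 16.3 kcal/mol at M06-2X/6-31G(d), 21.1 kcal/mol at ωB97X-D/def2-TZVP and 19.9 kcal/mol at ωB97M-V/def2-TZVP. How far does each value move? To begin, from B3LYP-D3(BJ)/def2-SVP to B3LYP/6-31G(d)//B3LYP-D3(BJ)/def2-SVP the barrier, counted from the separated molecules, rises by 13.3 kcal/mol; both barriers are in electronic energy in the gas phase. Next, from B3LYP-D3(BJ)/def2-SVP to M06-2X/6-31G(d)//B3LYP-D3(BJ)/def2-SVP the barrier, counted from the separated molecules, rises by 3.8 kcal/mol; both barriers are in electronic energy in the gas phase. Then, from B3LYP-D3(BJ)/def2-SVP to ωB97X-D/def2-TZVP//B3LYP-D3(BJ)/def2-SVP the barrier, counted from the separated molecules, rises by 8.6 kcal/mol; both barriers are in electronic energy in the gas phase.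

Where does the step lead? The step shows a -19.0 kcal/mol reaction energy between the minima at the two ends of the path, in electronic energy at B3LYP-D3(BJ)/def2-SVP in the gas phase. The path has a -21.8 kcal/mol reaction energy between the minima at the two ends of the path, in electronic energy at ωB97M-V/def2-TZVP//B3LYP-D3(BJ)/def2-SVP in the gas phase.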